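Note to self, one ketene with two aldehydes. The drawing first: `c1cc([C:2]([CH:9]=[C:8]=[O:3])=[O:5])ccn1.[CH2:4]=[O:7]>>c1cc([C:2]2=[CH:9][C:8](=[O:3])[O:7][CH2:4][O:5]2)ccn1`. C8 is the central ketene carbon, double-bonded to O3 and to C9. C9 ties it to C2, which carries the carbonyl oxygen O5 and the pyridine ring. The partner `[CH2:4]=[O:7]` has C4 double-bonded to O7, with two hydrogens on C4. Two bonds form, O5-C4 and C8-O7. The product `[O:3]=[C:8]1[CH:9]=[C:2](c2ccncc2)[O:5][CH2:4][O:7]1` holds a six-membered ring. The one change: a hydrogen on C4 is replaced by the trifluoromethyl group, giving the partner `O=CC(F)(F)F`. The group therefore sits directly on an atom that gains a bond.

From the structures the forecaster reasoned that the group would pull electron density hard and leave C4 much more electron-poor. It reasoned that O5-C4 would form far more easily as a result. It also thought that O7 would become a weaker donor toward C8. The forecaster judged that the activation at C4 would outweigh that loss. The forecaster expected the trifluoromethyl member to have the lower barrier. It also guessed a size for the gap.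

Unless something else is named, an energy here is an electronic energy at ωB97M-V/def2-TZVP on geometries from B3LYP-D3(BJ)/def2-SVP in the gas phase, and a barrier is counted from the separated molecules. On the two barriers, the blind forecast that the trifluoromethyl member would have the lower barrier holds: the barrier in electronic energy above the separated molecules at ωB97M-V/def2-TZVP//B3LYP-D3(BJ)/def2-SVP in the gas phase for the hydrogen member, 2.9 kcal/mol, is higher than that for the trifluoromethyl member, 1.5 kcal/mol. The blind forecast of 3.0 kcal/mol for the gap by which the trifluoromethyl member would lie below the other, both barriers taken in electronic energy above the separated molecules at ωB97M-V/def2-TZVP//B3LYP-D3(BJ)/def2-SVP in the gas phase, came out 1.6 kcal/mol too large, which counts as a hit. Between the two members, the barrier in electronic energy above the separated molecules at ωB97M-V/def2-TZVP//B3LYP-D3(BJ)/def2-SVP in the gas phase of the trifluoromethyl member lies 1.4 kcal/mol below that of the hydrogen member.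

Now the transition states. Charges are IAO charges and bond orders are Wiberg bond orders in the IAO basis, at B3LYP-D3(BJ)/def2-SVP. How far have the forming bonds O5-C4 and C8-O7 come? The mean share of their change in bond order that the two forming bonds have made at the transition state of the hydrogen member, 15%, is smaller than that at the transition state of the trifluoromethyl member, 22%. The transition state is early in both members. Next the carbon that carries the group, where the charge on C4 at the transition state of the trifluoromethyl member, 0.25 e, is more positive than that at the transition state of the hydrogen member, 0.17 e. At the other end of that carbonyl, the charge on O7 at the transition state of the trifluoromethyl member, -0.42 e, is more negative than that at the transition state of the hydrogen member, -0.39 e. For the atoms of the ketene partner, the two members are about the same in the charge on O5 and the charge on C8, all at the transition state. On how evenly the two bonds change, the synchronicity at the transition state of the hydrogen member, 0.94, is larger than that at the transition state of the trifluoromethyl member, 0.83. At the end of the step, the reaction energy in electronic energy between the separate, relaxed molecules of the two sides at ωB97M-V/def2-TZVP//B3LYP-D3(BJ)/def2-SVP in the gas phase for the hydrogen member, -35.0 kcal/mol, is lower than that for the trifluoromethyl member, -32.8 kcal/mol. For the same pair of barriers at the level of the geometries, the barrier in electronic energy above the separated molecules at B3LYP-D3(BJ)/def2-SVP in the gas phase for the trifluoromethyl member, -4.9 kcal/mol, is lower than that for the hydrogen member, -2.2 kcal/mol.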